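Student: People quote "the barrier" of this azide and alkyne step, so which number do they mean?

Tutor: Start from the drawing, `Clc1ccccc1[N:8]=[N+:5]=[N-:4].COC[C:3]#[CH:2]>>COC[c:3]1[n:4][n:5][n:8](-c2ccccc2Cl)[cH:2]1`. N8, at one end of the azide chain, carries a benzene ring, and that ring has a chlorine on the carbon next to the point of attachment. N5 stands in the middle of the chain with a formal plus charge, and N4 stands at the open end with a formal minus charge. Across the triple bond, C3 carries the methoxymethyl group, while C2 carries a hydrogen. The new bonds are N8-C2 and N4-C3. The product as drawn holds a five-membered ring with three nitrogens in it. The step drawn here, read from left to right, is a 1,3-dipolar cycloaddition of an azide to an alkyne.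

Between these two ends lies one saddle point. How high is it? What kind of energy goes into that height, and from which zero is it counted?

Let us fix a base for the answer: what follows is electronic energy at ωB97M-V/def2-TZVP on geometries from B3LYP-D3(BJ)/def2-SVP in the gas phase, with each barrier counted from the separated molecules, wherever nothing else is named. For this step the calculation gives a 16.7 kcal/mol barrier in electronic energy above the separated molecules at ωB97M-V/def2-TZVP//B3LYP-D3(BJ)/def2-SVP in the gas phase. Now go through the kinds of energy one at a time. Zero-point energy brings us to a 17.4 kcal/mol barrier in electronic energy with zero-point energy above the separated molecules at ωB97M-V/def2-TZVP//B3LYP-D3(BJ)/def2-SVP in the gas phase. Enthalpy comes out as a 17.1 kcal/mol barrier in enthalpy above the separated molecules at ωB97M-V/def2-TZVP//B3LYP-D3(BJ)/def2-SVP in the gas phase.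

The next kind is the quantity of activation that enters the rate constant: the gap between the transition state and its starting point at a given temperature and standard state. Its plain form here is a 29.8 kcal/mol barrier in free energy (harmonic, 1 atm) above the separated molecules at ωB97M-V/def2-TZVP//B3LYP-D3(BJ)/def2-SVP in the gas phase. Treating the low modes after Grimme brings a 30.8 kcal/mol barrier in free energy (low modes after Grimme, 1 atm) above the separated molecules at ωB97M-V/def2-TZVP//B3LYP-D3(BJ)/def2-SVP in the gas phase. The standard state is the next switch, and it gives a 27.9 kcal/mol barrier in free energy (harmonic, 1 M) above the separated molecules at ωB97M-V/def2-TZVP//B3LYP-D3(BJ)/def2-SVP in the gas phase. Both switches in place give a 28.9 kcal/mol barrier in free energy (low modes after Grimme, 1 M) above the separated molecules at ωB97M-V/def2-TZVP//B3LYP-D3(BJ)/def2-SVP in the gas phase.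

Up to here, every count began at the separated molecules. What happens if the count begins at the complex of the two partners instead? The electronic figure from that zero is a 21.9 kcal/mol barrier in electronic energy above the complex of the two partners at ωB97M-V/def2-TZVP//B3LYP-D3(BJ)/def2-SVP in the gas phase. The free-energy figure from that zero is a 24.4 kcal/mol barrier in free energy (harmonic, 1 atm) above the complex of the two partners at ωB97M-V/def2-TZVP//B3LYP-D3(BJ)/def2-SVP in the gas phase.

How far apart do the two zeros lie? Counted from the complex of the two partners the barrier in electronic energy at B3LYP-D3(BJ)/def2-SVP in the gas phase is 6.8 kcal/mol higher than counted from the separated molecules. The depth of the complex is no sharp number here: in a double-zeta basis close partners borrow each other's basis functions, and that lowers both the complex and the transition state by a few kcal/mol against the separated molecules.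

And where does the step lead? The path ends in a reaction energy that comes to -66.6 kcal/mol in electronic energy between the minima at the two ends of the path at B3LYP-D3(BJ)/def2-SVP in the gas phase. The same path shows a reaction energy that comes to -69.6 kcal/mol in electronic energy between the minima at the two ends of the path at ωB97M-V/def2-TZVP//B3LYP-D3(BJ)/def2-SVP in the gas phase.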